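`CC(C)(OC(F)(F)F)[C:5]#[CH:9].Cl[B:7](Cl)[Cl:6]>>CC(C)(OC(F)(F)F)/[C:5](=[CH:9]/[Cl:6])[B:7](Cl)Cl`

`CC(C)(c1ccccc1)[C:5]#[CH:9].Cl[B:7](Cl)[Cl:6]>>CC(C)(c1ccccc1)/[C:5](=[CH:9]/[Cl:6])[B:7](Cl)Cl`

Each of the two reactions drawn here, read from left to right, is a haloboration of an alkyne, boron and the halogen adding to one side over four centres.

The single change between the two structures: the trifluoromethoxy member carries a trifluoromethoxy group where the phenyl member carries a phenyl group. Everything else in the two drawings is the same. Each organic partner is a terminal alkyne. C9 is the end carbon and bears the hydrogen. C5 is the inner alkyne carbon, bonded to a carbon that also holds two methyl groups and the varied group. The varied group therefore sits next to a reacting atom: it hangs on the carbon beside C5, and none of its own atoms is a reacting atom. In the trifluoromethoxy member an oxygen makes the link to that carbon, and this oxygen also holds a carbon with three fluorines. In the phenyl member a ring carbon makes the link. The other partner in both reactions is boron trichloride: B7 with three chlorines, one of them labelled Cl6.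

Two bonds form and one breaks: C5-B7 forms, C9-Cl6 forms, B7-Cl6 breaks. C5-C9, a triple bond in the alkyne, is a double bond in the product. Each product is an alkene with a dichloroboryl group on C5 and with Cl6 and the hydrogen on C9. As drawn, B7 and Cl6 are cis across the double bond.

A gap is called only where it is larger than 1.0 kcal/mol; both levels use one set of geometries, optimised at B3LYP-D3(BJ)/def2-SVP; the barriers are given in electronic energy, in the gas phase; either member's barrier starts from the separated molecules.

For the trifluoromethoxy member the barrier at B3LYP/def2-SVP is 22.7 kcal/mol, for the phenyl member it is 25.4 kcal/mol, a gap of 2.7 kcal/mol with the trifluoromethoxy member as the lower.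

The barriers at B3LYP-D3(BJ)/def2-SVP are 12.6 kcal/mol for the trifluoromethoxy member and 14.0 kcal/mol for the phenyl member; the gap is 1.4 kcal/mol, and the lower barrier is the trifluoromethoxy member's.

The change from B3LYP/def2-SVP to B3LYP-D3(BJ)/def2-SVP moves the trifluoromethoxy member's barrier by -10.1 kcal/mol and the phenyl member's by -11.4 kcal/mol: the gap (the phenyl member's barrier less the trifluoromethoxy member's) goes from +2.7 kcal/mol to +1.4 kcal/mol and so moves by 1.3 kcal/mol.

For the 35 pairs counted in this class, which 39 reactions make up, 7.3 kcal/mol is the median size of a barrier's move and 0.7 kcal/mol that of a gap's; eight of ten gaps move by 1.3 kcal/mol or less; among the 27 pairs with a called gap at B3LYP/def2-SVP the order is the same at B3LYP-D3(BJ)/def2-SVP for 26, the other way round for none and too close to call for 1; this pair is among those counted.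

Turning to a further pair of the class, carry the gap over from B3LYP/def2-SVP to B3LYP-D3(BJ)/def2-SVP unchanged and allow 1.3 kcal/mol, which covers eight cases of ten; a single barrier is another matter: its median move, 7.3 kcal/mol, is at least twice the gap's, 0.7 kcal/mol; these numbers leave aside how near either level comes to the truth.

Worked on this pair: a move of 1.3 kcal/mol, within the allowance of 1.3 kcal/mol; the trifluoromethoxy member has the lower barrier at B3LYP/def2-SVP and at B3LYP-D3(BJ)/def2-SVP alike: the order holds.

How often such an estimate holds was counted on some computed cases of the class; for further cases it may hold less often.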